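What has to be made and what has to be broken in this step, `C[B:1](C)[O:3][C:4](c1cccc(F)c1)=[CH2:9].[CH2:2]=[O:6]>>C[B:1](C)[O:6][CH2:2][CH2:9][C:4](c1cccc(F)c1)=[O:3]`, and what does each molecule look like on either side?

Three bonds are at stake here: C9-C2 and B1-O6 have to be made, and O3-B1 has to be broken. The step drawn here, read from left to right, is an aldol addition of a boron enolate to an aldehyde over a ring of six in which boron passes from the enolate's oxygen to the aldehyde's.

Let us start on the left with `[CH2:9]=[C:4]([O:3][B:1](C)C)c1cccc(F)c1`. Its carbon C4 has a double bond to C9, a single bond to O3 and a bond to an aromatic ring. That ring is a phenyl ring with one fluorine, meta to the position that holds C4. C9 is a terminal methylene: it carries two hydrogens and has C4 as its one neighbour among the heavy atoms. O3 links C4 to B1, and B1 carries two methyl groups beside O3. The partner, `[CH2:2]=[O:6]`, is formaldehyde: C2 carries two hydrogens and a double bond to O6.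

On the right stands one molecule, `C[B:1](C)[O:6][CH2:2][CH2:9][C:4](=[O:3])c1cccc(F)c1`. Its chain runs from B1 through O6, C2 and C9 to C4, with a dimethylboron group at one end and a ketone at the other. The ketone oxygen is O3, and the fluorinated ring is the other group on the carbonyl carbon C4. Three further bonds differ between the two sides as drawn. C4-O3 rises to a double bond. C9-C4 drops to a single bond. O6-C2 drops to a single bond as well. No atom carries a formal charge on either side.

Only the level of the energy changes: the geometries are those of B3LYP-D3(BJ)/def2-SVP; electronic energies in the gas phase are used throughout; each reaction energy is taken between the separate, relaxed molecules of the two sides. From B3LYP/def2-SVP to B3LYP-D3(BJ)/def2-SVP this step's reaction energy goes from -34.6 kcal/mol to -36.7 kcal/mol, a shift of -2.1 kcal/mol. In this class, with 54 steps counted, the median shift is -5.6 kcal/mol and eight of ten fall between -7.0 kcal/mol and -2.9 kcal/mol; this step, one of those counted, lies over that span. Given a further step of the class, the reaction energy at B3LYP-D3(BJ)/def2-SVP is estimated as the one at B3LYP/def2-SVP less 5.6 kcal/mol; the margin is 2.7 kcal/mol, that span's farthest reach from its median; what the margin covers is the shift's spread among the counted steps, not the error of either level. For this step the rule yields -34.6 kcal/mol less 5.6 kcal/mol, that is -40.2 kcal/mol; the value computed at B3LYP-D3(BJ)/def2-SVP is -36.7 kcal/mol, a gap of 3.5 kcal/mol, outside the margin.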